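`O=[C:5]=[C:2](F)F.FC(F)(F)O[C:4]#[C:3]C(F)(F)F`

What does exchanging the group on C4 of the alkyne do to the barrier and to the transition state of its ring closure with difluoroketene? The answer starts from the structures. For the trifluoromethoxy member the reaction as drawn is `O=[C:5]=[C:2](F)F.FC(F)(F)O[C:4]#[C:3]C(F)(F)F>>O=[C:5]1[C:2](F)(F)[C:3](C(F)(F)F)=[C:4]1OC(F)(F)F`. Both fluorines sit on C2 of the ketene, C5 carries the carbonyl oxygen, and a trifluoromethyl group sits on C3 of the alkyne. The varied group stands on C4, an atom that takes a new bond, and that atom is the neighbour of C3, which takes a new bond too. The trifluoromethoxy group is joined to C4 through oxygen. In the other partner, `C[Si](C)(C)C[C:4]#[C:3]C(F)(F)F`, the (trimethylsilyl)methyl group is joined to C4 through a methylene carbon. C2-C3 and C5-C4 form, C4-C3 drops to a double bond, and C2-C5 drops to a single bond. The product `O=C1C(OC(F)(F)F)=C(C(F)(F)F)C1(F)F` holds a four-membered ring.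

Three questions are open. How high is each barrier? How far has each new bond come at the transition state? Where does each step end? Energies are given in electronic energy at ωB97M-V/def2-TZVP//B3LYP-D3(BJ)/def2-SVP in the gas phase and a barrier is counted from the complex of the two partners, unless something else is named. Going from the trifluoromethoxy member to the (trimethylsilyl)methyl member lowers the barrier in electronic energy above the complex of the two partners at ωB97M-V/def2-TZVP//B3LYP-D3(BJ)/def2-SVP in the gas phase by 2.3 kcal/mol, from 17.0 kcal/mol to 14.7 kcal/mol.

Now the transition states. By bond order is meant the Wiberg bond order in the IAO basis, at B3LYP-D3(BJ)/def2-SVP. The varied group stands on C4. The bond to take up now is C5-C4, the new bond at that very atom. How far has it come? The share of its change in bond order that C5-C4 has made at the transition state of the (trimethylsilyl)methyl member, 39%, is larger than that at the transition state of the trifluoromethoxy member, 31%. Which of the two new bonds has come further in each member? At the transition state of the trifluoromethoxy member, C5-C4 is further along than C2-C3, and at the transition state of the (trimethylsilyl)methyl member, C2-C3 is less advanced than C5-C4. And what of C2-C3, one atom away from the group, of the mean of the two new bonds, and of how evenly they form? The two members are about the same in the mean share of their change in bond order that the two forming bonds have made, the share of its change in bond order that C2-C3 has made and the synchronicity, all at the transition state. Where on the path does the saddle point lie? The transition state is early in both members.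

Where does the step end? The reaction energy in electronic energy between the minima at the two ends of the path at ωB97M-V/def2-TZVP//B3LYP-D3(BJ)/def2-SVP in the gas phase for the (trimethylsilyl)methyl member, -70.9 kcal/mol, is higher than that for the trifluoromethoxy member, -78.5 kcal/mol.

The method that supplied the geometries gives its own two barriers. For the first partner it has a barrier for the trifluoromethoxy member of 14.0 kcal/mol in electronic energy above the complex of the two partners at B3LYP-D3(BJ)/def2-SVP in the gas phase. Beside it stands a barrier for the (trimethylsilyl)methyl member of 11.6 kcal/mol in electronic energy above the complex of the two partners at B3LYP-D3(BJ)/def2-SVP in the gas phase.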